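Notes to self on the transfer hydrogenation step `[OH:8][CH3:1].CC(C)[CH:7]=[O:5]>>[O:8]=[CH2:1].CC(C)[CH2:7][OH:5]`. The forecaster could see the two drawn structures on each side, the list of bonds that change, and the method to be used; it saw no energy, no length and no bond order. From the drawing alone: C1-H1 breaks and C7-H1 forms, which moves the carbon-bound hydrogen across. O8-H8 breaks and O5-H8 forms, which moves the hydroxyl hydrogen across. C1-O8 rises to a double bond and C7-O5 drops to a single bond. The reacting atoms C1, H1, C7, O5, H8 and O8 close a ring of six atoms at the transition state. For naming, partner A is `[CH3:1][OH:8]`, which bears C1, H1, H8 and O8, and partner B is `CC(C)[CH:7]=[O:5]`, which bears O5 and C7.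

Now the reasoning, kept short. The forecaster pictured H1 going over as a hydride and H8 as a proton, and it thought the two transfers would reinforce one another around the ring. The forecaster argued that the product carbonyl carries no alkyl group to stabilise it, while the isopropyl group was thought to stabilise the starting aldehyde. The forecaster concluded that the step should cost energy overall and that the transition state should therefore lie toward the product side. For the barrier, the forecaster reasoned that no metal or acid polarises the carbonyl, and it expected a high price for breaking a neutral carbon-hydrogen bond while charge separates across the ring. For the proton in flight, the forecaster expected H8 to be past the midpoint toward O5, with O8-H8 stretched beyond a normal hydroxyl bond and O5-H8 expected to be only slightly longer than that.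

Geometry comes next. On the side that lets go of the proton, the path starts with O8-H8 at 0.97 Å at the reactant end of the path, and the optimised saddle point has O8-H8 at 1.22 Å at the transition state. The forecast of 1.18 Å for O8-H8 was 0.04 Å too short, which counts as a hit. On the receiving side the saddle point has O5-H8 at 1.17 Å, and the path finishes with O5-H8 at 0.97 Å at the product end of the path. For this second contact of H8, the blind forecast of 1.22 Å for O5-H8 at the transition state was 0.05 Å too long, which counts as a hit. The carbon-bound hydrogen sits with C1-H1 at 1.35 Å and C7-H1 at 1.35 Å.

How far has each bond come? A convention to fix beforehand: by bond order is meant the Wiberg bond order in the IAO basis, by charge the IAO charge, at B3LYP-D3(BJ)/def2-SVP. For the hydride pair, C1-H1 has covered 50% of the way to its product bond order at the transition state and C7-H1 has covered 49% of the way to its product bond order. For the proton pair, O8-H8 has covered 53% of the way to its product bond order and O5-H8 has covered 54% of the way to its product bond order. Over the whole set, on average the four forming and breaking bonds stand at 52% of their change in bond order. Concerning the position of the saddle point along the path, the blind forecast that the transition state would be late does not hold: this is a central transition state.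

Energies close these notes. Convention again: what follows is electronic energy at ωB97M-V/def2-TZVP on geometries from B3LYP-D3(BJ)/def2-SVP in the gas phase wherever nothing else is named, with each barrier counted from the separated molecules. The products end of the balance is a reaction energy in electronic energy between the separate, relaxed molecules of the two sides at ωB97M-V/def2-TZVP//B3LYP-D3(BJ)/def2-SVP in the gas phase that comes to 5.6 kcal/mol. At the geometry level I note a barrier of 21.3 kcal/mol in electronic energy above the separated molecules at B3LYP-D3(BJ)/def2-SVP in the gas phase. In the split of that number, the 51.3 kcal/mol of electronic energy to distort partner A, the 15.8 kcal/mol of electronic energy to distort partner B and the electronic interaction energy of -45.8 kcal/mol between them add up to the barrier of 21.3 kcal/mol in electronic energy above the separated molecules at B3LYP-D3(BJ)/def2-SVP in the gas phase. The calculation then gives a barrier of 30.2 kcal/mol in electronic energy above the separated molecules at ωB97M-V/def2-TZVP//B3LYP-D3(BJ)/def2-SVP in the gas phase. Against that figure, the blind forecast of 42.0 kcal/mol for the barrier in electronic energy above the separated molecules at ωB97M-V/def2-TZVP//B3LYP-D3(BJ)/def2-SVP in the gas phase was 11.8 kcal/mol too high.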